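Start with the drawing, the way I would before planning anything. `C/[CH:1]=[N+:9](/C)[O-:4].C[C:8]#[C:6]c1ccoc1>>C[C@@H:1]1[N:9](C)[O:4][C:6](c2ccoc2)=[C:8]1C` In the left-hand molecule, C1 carries a methyl group and one hydrogen and is double-bonded to N9. N9 carries a second methyl group and also O4, and the drawing puts a plus charge on N9 and a minus charge on O4. In the right-hand molecule, C8 and C6 share a triple bond, with a methyl group on C8 and a furan ring on C6. The step drawn here, read from left to right, is a 1,3-dipolar cycloaddition of a nitrone to an alkyne.

Two bonds form: C1-C8 and O4-C6. The oxygen therefore ends up on the carbon that holds the furan ring, and the carbon bearing the methyl group joins C1. C1-N9 drops to a single bond, and C8-C6 is drawn as a double bond in the product. That product is a five-membered ring of C1, N9, O4, C6 and C8, with all three methyl groups and the furan ring still in place. At the saddle point, the reacting atoms form a ring of five atoms.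

Two things are open for me. How high is the barrier, and how much energy separates the two sides? And how far do those numbers differ from one level of theory to another?

The saddle point and the minima on both sides were optimised at B3LYP-D3(BJ)/def2-SVP. For what comes next, here the level is B3LYP-D3(BJ)/def2-SVP in the gas phase, energies are told in electronic energy and a barrier is measured from the separated molecules, save where something else is named. The calculation finds an 11.1 kcal/mol barrier above the separated molecules, in electronic energy at B3LYP-D3(BJ)/def2-SVP in the gas phase. Across the whole step, from left to right, the figure is a reaction energy of -45.7 kcal/mol between the separate, relaxed molecules of the two sides, in electronic energy at B3LYP-D3(BJ)/def2-SVP in the gas phase.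

What happens with a change of basis set alone, to B3LYP-D3(BJ)/def2-TZVP? A single point on those geometries gives a 16.6 kcal/mol barrier above the separated molecules, in electronic energy at B3LYP-D3(BJ)/def2-TZVP//B3LYP-D3(BJ)/def2-SVP in the gas phase. For the two sides of the reaction it gives a reaction energy of -38.1 kcal/mol between the separate, relaxed molecules of the two sides, in electronic energy at B3LYP-D3(BJ)/def2-TZVP//B3LYP-D3(BJ)/def2-SVP in the gas phase. In electronic energy in the gas phase, the change from B3LYP-D3(BJ)/def2-SVP to B3LYP-D3(BJ)/def2-TZVP//B3LYP-D3(BJ)/def2-SVP raises the barrier, counted from the separated molecules, by 5.5 kcal/mol.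

What about B3LYP/6-31G(d)? Here the step comes out with a 19.1 kcal/mol barrier above the separated molecules, in electronic energy at B3LYP/6-31G(d)//B3LYP-D3(BJ)/def2-SVP in the gas phase. The two sides stand at a reaction energy of -39.2 kcal/mol between the separate, relaxed molecules of the two sides, in electronic energy at B3LYP/6-31G(d)//B3LYP-D3(BJ)/def2-SVP in the gas phase. In electronic energy in the gas phase, the change from B3LYP-D3(BJ)/def2-SVP to B3LYP/6-31G(d)//B3LYP-D3(BJ)/def2-SVP raises the barrier, counted from the separated molecules, by 8.0 kcal/mol.

Now a different functional on the original basis set, PBE0-D3(BJ)/def2-SVP. A single point on the same geometries yields a 10.2 kcal/mol barrier above the separated molecules, in electronic energy at PBE0-D3(BJ)/def2-SVP//B3LYP-D3(BJ)/def2-SVP in the gas phase. Its figure for the whole step is a reaction energy of -52.5 kcal/mol between the separate, relaxed molecules of the two sides, in electronic energy at PBE0-D3(BJ)/def2-SVP//B3LYP-D3(BJ)/def2-SVP in the gas phase. In electronic energy in the gas phase, the change from B3LYP-D3(BJ)/def2-SVP to PBE0-D3(BJ)/def2-SVP//B3LYP-D3(BJ)/def2-SVP moves the barrier, counted from the separated molecules, by 0.9 kcal/mol: the two values count as about the same.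

That leaves ωB97X-D/def2-TZVP. On the same geometries, a single point returns a 19.4 kcal/mol barrier above the separated molecules, in electronic energy at ωB97X-D/def2-TZVP//B3LYP-D3(BJ)/def2-SVP in the gas phase. From left to right it comes to a reaction energy of -44.0 kcal/mol between the separate, relaxed molecules of the two sides, in electronic energy at ωB97X-D/def2-TZVP//B3LYP-D3(BJ)/def2-SVP in the gas phase. In electronic energy in the gas phase, the change from B3LYP-D3(BJ)/def2-SVP to ωB97X-D/def2-TZVP//B3LYP-D3(BJ)/def2-SVP raises the barrier, counted from the separated molecules, by 8.3 kcal/mol.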